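How high is the barrier of this step, when I keep seeing several numbers quoted for one saddle point?

Begin with what sits where in `COC(=O)[N:7]=[N+:4]=[N-:3].FC(F)C[C:9]#[CH:6]>>COC(=O)[n:7]1[n:4][n:3][cH:6][c:9]1CC(F)F`. N7 of the azide carries the ester group. C9 of the alkyne carries the difluoroethyl group, and C6 is the terminal carbon with its hydrogen. The new bonds are N7-C9 and N3-C6, which places the two groups on neighbouring ring atoms. The product is a five-membered ring of three nitrogens and two carbons. As drawn, from left to right, this step is a 1,3-dipolar cycloaddition of an azide to an alkyne.

From these structures, what height might one look for? The forecaster reasoned that the ester group on N7 would make the azide a better partner for a simple alkyne. It reasoned that the alkyne was unactivated and that the two neighbouring groups would add a little to the barrier. The forecaster expected the step to run strongly downhill, and it thought the two neighbouring groups would trim that only slightly.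

Now we need a convention. The setting, unless another is named: electronic energy, ωB97M-V/def2-TZVP//B3LYP-D3(BJ)/def2-SVP, the gas phase, with a barrier measured from the separated molecules. The calculation finds a barrier that comes to 18.9 kcal/mol above the separated molecules, in electronic energy at ωB97M-V/def2-TZVP//B3LYP-D3(BJ)/def2-SVP in the gas phase. As to that height, the blind forecast of 24.0 kcal/mol for the barrier in electronic energy above the separated molecules at ωB97M-V/def2-TZVP//B3LYP-D3(BJ)/def2-SVP in the gas phase proved 5.1 kcal/mol too high.

Next, keep the saddle point and change the kind of energy. The next kind is a barrier that comes to 19.5 kcal/mol above the separated molecules, in electronic energy with zero-point energy at ωB97M-V/def2-TZVP//B3LYP-D3(BJ)/def2-SVP in the gas phase, and after it comes a barrier that comes to 19.2 kcal/mol above the separated molecules, in enthalpy at ωB97M-V/def2-TZVP//B3LYP-D3(BJ)/def2-SVP in the gas phase. Free energy brings a barrier that comes to 31.5 kcal/mol above the separated molecules, in free energy (harmonic, 1 atm) at ωB97M-V/def2-TZVP//B3LYP-D3(BJ)/def2-SVP in the gas phase. Its other standard state brings a barrier that comes to 29.6 kcal/mol above the separated molecules, in free energy (harmonic, 1 M) at ωB97M-V/def2-TZVP//B3LYP-D3(BJ)/def2-SVP in the gas phase.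

The treatment of low modes after Grimme gives each vibration an entropy between that of a harmonic oscillator and that of a free rotor, closer to the rotor the softer the vibration, and it leaves zero-point energy and enthalpy harmonic. That treatment yields a barrier that comes to 32.8 kcal/mol above the separated molecules, in free energy (low modes after Grimme, 1 atm) at ωB97M-V/def2-TZVP//B3LYP-D3(BJ)/def2-SVP in the gas phase. Its other standard state yields a barrier that comes to 30.9 kcal/mol above the separated molecules, in free energy (low modes after Grimme, 1 M) at ωB97M-V/def2-TZVP//B3LYP-D3(BJ)/def2-SVP in the gas phase.

Now hold the geometries still and change the functional and basis set. On the geometries optimised at B3LYP-D3(BJ)/def2-SVP, the saddle point's and those of the minima on both sides, the barrier in electronic energy above the separated molecules in the gas phase comes to 11.5 kcal/mol at B3LYP-D3(BJ)/def2-SVP, 21.6 kcal/mol at M06-2X/def2-TZVP, 15.8 kcal/mol at PBE0-D3(BJ)/def2-TZVP, 18.3 kcal/mol at ωB97X-D/6-311+G(d,p) and 18.9 kcal/mol at ωB97M-V/def2-TZVP. Counted as a shift, going from B3LYP-D3(BJ)/def2-SVP to PBE0-D3(BJ)/def2-TZVP//B3LYP-D3(BJ)/def2-SVP, in electronic energy in the gas phase, raises the barrier, counted from the separated molecules, by 4.3 kcal/mol. In the same way, going from B3LYP-D3(BJ)/def2-SVP to ωB97X-D/6-311+G(d,p)//B3LYP-D3(BJ)/def2-SVP, in electronic energy in the gas phase, raises the barrier, counted from the separated molecules, by 6.8 kcal/mol. The last of these shifts is this one: going from B3LYP-D3(BJ)/def2-SVP to M06-2X/def2-TZVP//B3LYP-D3(BJ)/def2-SVP, in electronic energy in the gas phase, raises the barrier, counted from the separated molecules, by 10.1 kcal/mol.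

The continuum models enter after that. For the polar pair, going from the gas phase to a conductor-like polarizable continuum model of acetonitrile at B3LYP-D3(BJ)/def2-SVP, in electronic energy, raises the barrier, counted from the separated molecules, by 2.9 kcal/mol, and going from the gas phase to the SMD (solvation model based on density) continuum model of acetonitrile at B3LYP-D3(BJ)/def2-SVP, in electronic energy, raises the barrier, counted from the separated molecules, by 1.9 kcal/mol. For the other pair, going from the gas phase to a conductor-like polarizable continuum model of toluene at B3LYP-D3(BJ)/def2-SVP, in electronic energy, raises the barrier, counted from the separated molecules, by 1.7 kcal/mol, and going from the gas phase to the SMD (solvation model based on density) continuum model of toluene at B3LYP-D3(BJ)/def2-SVP, in electronic energy, moves the barrier, counted from the separated molecules, by 0.5 kcal/mol: the two values count as about the same.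

Finally, where does the step lead? The path ends on a -61.1 kcal/mol reaction energy between the minima at the two ends of the path, in electronic energy at B3LYP-D3(BJ)/def2-SVP in the gas phase. The same two ends also give a -62.1 kcal/mol reaction energy between the minima at the two ends of the path, in electronic energy at ωB97M-V/def2-TZVP//B3LYP-D3(BJ)/def2-SVP in the gas phase. The step also has a -67.2 kcal/mol reaction energy between the separate, relaxed molecules of the two sides, in electronic energy at ωB97M-V/def2-TZVP//B3LYP-D3(BJ)/def2-SVP in the gas phase. The blind forecast of -62.0 kcal/mol for the reaction energy in electronic energy between the separate, relaxed molecules of the two sides at ωB97M-V/def2-TZVP//B3LYP-D3(BJ)/def2-SVP in the gas phase proved 5.2 kcal/mol too high.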